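`C/[N:1]=[N+:7](\C)[N-:4]C(=O)C(F)(F)F.C[C:9]([N+](=O)[O-])=[CH2:5]>>C[N:1]1[N:7](C)[N:4](C(=O)C(F)(F)F)[C@:9](C)([N+](=O)[O-])[CH2:5]1`

`CC(=O)[N-:4]/[N+:7](C)=[N:1]/C.C[C:9]([N+](=O)[O-])=[CH2:5]>>CC(=O)[N:4]1[N:7](C)[N:1](C)[CH2:5][C@@:9]1(C)[N+](=O)[O-]`

Taken from left to right as drawn, the one reaction is a 1,3-dipolar cycloaddition of an azimine to an alkene and so is the other.

The trifluoroacetyl member and the acetyl member have the same alkene on the left-hand side: C9 carries a methyl group and a nitro group, and C5 is a methylene end. Both also have an azimine with the chain N1, N7, N4, with one methyl group on N1 and another on N7. Each left-hand side holds two separate molecules, the azimine and the alkene. In the azimine, N1 is doubly bonded to N7, N7 bears a formal positive charge and N4 a formal negative charge. Each right-hand side holds one molecule, a saturated five-membered ring with the atoms N1, N7, N4, C9 and C5 in that order. Two bonds form, the same two in both members: N1-C5 joins one end of the azimine chain to the methylene end, and N4-C9 joins the other end to the carbon that bears the nitro group. N1-N7 drops to a single bond, and C5-C9 drops to a single bond. The formal charges on N7 and N4 are gone on the right-hand side. The one group that is changed is the group on N4: a trifluoroacetyl group in the trifluoroacetyl member, an acetyl group in the acetyl member. On both sides of each reaction it stands directly on N4, an atom whose bonds change, and its carbonyl carbon is the atom bonded to N4.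

Only the medium changes; the reaction energies stay electronic and at B3LYP-D3(BJ)/def2-SVP; in the solvent model no structure is relaxed again: reactants and products stand as optimised in the gas phase; lower means more negative or less positive, and a lower member is named only where the two differ by more than 1.0 kcal/mol; both reaction energies are defined alike: the difference between the separate, relaxed molecules of the two sides, with the left-hand side subtracted. The reaction energies in the gas phase are -46.7 kcal/mol (the trifluoroacetyl member) and -48.9 kcal/mol (the acetyl member); the difference comes to 2.2 kcal/mol, and the lower value belongs to the acetyl member. In a conductor-like polarizable continuum model of toluene, -42.2 kcal/mol is computed as the reaction energy of the trifluoroacetyl member, -45.5 kcal/mol as that of the acetyl member: the acetyl member is lower in reaction energy by 3.3 kcal/mol. The difference, the acetyl member's reaction energy less the trifluoroacetyl member's, is itself a reaction energy: that of a formal exchange, the acetyl member's reaction run forwards and the trifluoroacetyl member's run backwards. Between the gas phase and the conductor-like model of toluene the shifts in reaction energy are +4.5 kcal/mol for the trifluoroacetyl member, +3.4 kcal/mol for the acetyl member; with its sign, the difference is -2.2 kcal/mol before and -3.3 kcal/mol after the change, 1.1 kcal/mol apart. From 214 reactions of this class 289 pairs were formed and counted: one reaction energy shifts by 3.3 kcal/mol and a pair's difference by 0.5 kcal/mol (median sizes); in eight pairs out of ten the difference changes by 0.9 kcal/mol at most; ranking is possible in the gas phase for 224 pairs: in the conductor-like model of toluene the ranking comes out the same in 207, opposite in none, too close to call in 17; this pair is part of that count. In the case of one more pair from this class, the difference in the gas phase serves as the estimate in the conductor-like model of toluene, to within 0.9 kcal/mol eight times out of ten; the ranking is kept in 207 of 224 ranked pairs; one reaction energy alone shifts by 3.3 kcal/mol in the median, at least double the 0.5 kcal/mol of a difference; the counts compare one setting with the other and give no verdict on the continuum model. In this pair the difference changes by 1.1 kcal/mol, outside the rule's 0.9 kcal/mol; and the acetyl member keeps the lower reaction energy from the gas phase to the conductor-like model of toluene.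

How often such an estimate holds was counted on some computed cases of the class; for further cases it may hold less often.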